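Which bonds have to be made and broken in `N/N=C(\O)[CH2:8][C:5]#[N:6]>>N/N=C(\O)[CH2:8][N+:6]#[C-:5]`? C8-N6 forms and C8-C5 breaks.

A class here gathers steps in which the same bonds change; in this step a carbon-nitrogen bond forms and a carbon-carbon bond breaks; its fellow members are steps that start from one molecule, from two public data sets, recomputed here. The sorting looks at the changing bonds and at which of them share an atom, at nothing beyond in the molecule; the members hold up to 10 non-hydrogen atoms.

Where do these two bonds meet? They share C8, and their other ends, C5 and N6, are the two atoms of the cyano group. The one carbon atom at the centre of the change is a methylene carbon, and the partner it gives up and the partner it takes on are neighbours in the drawing.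

What does the reactant hold at these atoms? The molecule `[N:6]#[C:5][CH2:8]/C(O)=N/N` is an open chain of seven non-hydrogen atoms with no formal charge. C8 bears two hydrogens and has two non-hydrogen neighbours. One is C5, which is joined by a triple bond to N6, and N6 stands at the end of the chain with no further neighbour. The other is an unlabelled carbon that bears a hydroxyl group and a double bond to a nitrogen, and that nitrogen carries an amino group.

What is new in the product? In `[C-:5]#[N+:6][CH2:8]/C(O)=N/N`, C8 bears nitrogen where it bore carbon, and the group on it is now an isocyano group. N6 stands between C8 and C5 and bears a formal positive charge. C5 is the terminal atom and bears a formal negative charge.

In this class one molecule passes through the saddle point; its barriers here are measured from the minimum at the reactant end of the path, at B3LYP-D3(BJ)/def2-SVP, on that level's own geometries and harmonic frequencies, the gas ideal at 1 atm, 298.15 K. To the electronic barrier are added the changes in zero-point energy and thermal enthalpy and the entropy term, which is minus the temperature times the change in entropy. -2.0 kcal/mol: that is the correction of this step, whose barrier is 64.9 kcal/mol in electronic energy and 62.9 kcal/mol in free energy. By itself the entropy term is -0.1 kcal/mol: on one molecule's way to the saddle point, translation and nearly all rotation stay as they were. Four in five of 250 counted steps of the class show a correction from -3.3 kcal/mol to -1.3 kcal/mol, median -2.0 kcal/mol; this step's correction lies inside that range. A margin of 1.3 kcal/mol around the electronic barrier less 2.0 kcal/mol took in at least four in five of these steps: keep it for a further step. Here: 64.9 kcal/mol less 2.0 kcal/mol leaves 62.9 kcal/mol, against 62.9 kcal/mol computed: 0.0 kcal/mol apart, inside the margin.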